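`C=C[C:7]#[N+:1][O-:2].COC[C:6]#[N:4]>>C=C[c:7]1[n:1][o:2][c:6](COC)[n:4]1`

`C[C:7]#[N+:1][O-:2].COC[C:6]#[N:4]>>COC[c:6]1[o:2][n:1][c:7](C)[n:4]1`

Each of the two reactions drawn here, read from left to right, is a 1,3-dipolar cycloaddition of a nitrile oxide to a cyano group.

The two reactions differ in one group, the one on C7: the vinyl member carries a vinyl group there, the methyl member a methyl group. Everything else in the two drawings is shared. One molecule in each member is a nitrile oxide, a chain of C7, N1 and O2 with a triple bond C7-N1, a formal positive charge on N1 and a formal negative charge on O2. The partner is methoxyacetonitrile, whose cyano group, the triple bond N4-C6, bears a methoxymethyl group on C6. Two new bonds form: C7-N4 joins the carbon end of the nitrile oxide to the cyano nitrogen, and O2-C6 joins its oxygen to the cyano carbon. No bond breaks as drawn. C7-N1 and N4-C6, triple in the reactants, become ring bonds of the product. The varied group sits directly on C7, an atom that takes on a new bond. Each product is an oxadiazole, a ring of five atoms running C7, N1, O2, C6, N4, with the methoxymethyl group on C6 and the varied group on C7 as exocyclic substituents. The carbon-carbon double bond of the vinyl group is drawn unchanged in its product.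

Which barrier is the lower is said only for gaps over 1.0 kcal/mol; no structure is optimised anew for either level: the geometries are those of B3LYP-D3(BJ)/def2-SVP; both members' barriers are counted from the separated molecules; all barriers here are electronic energies in the gas phase.

At B3LYP-D3(BJ)/def2-SVP, the vinyl member has a barrier of 7.3 kcal/mol and the methyl member one of 8.5 kcal/mol, a gap of 1.2 kcal/mol with the vinyl member as the lower.

At ωB97M-V/def2-TZVP the barrier is 10.6 kcal/mol for the vinyl member and 11.2 kcal/mol for the methyl member: 0.6 kcal/mol apart, and so too close to call.

The vinyl member's barrier moves by +3.3 kcal/mol from B3LYP-D3(BJ)/def2-SVP to ωB97M-V/def2-TZVP, the methyl member's by +2.7 kcal/mol; the gap between the two, counted as the methyl member's barrier less the vinyl member's, changes from +1.2 kcal/mol to +0.6 kcal/mol, by 0.6 kcal/mol.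

With 60 pairs of 45 reactions of this class counted, the sizes of the moves have these medians: 3.9 kcal/mol for a barrier, 0.3 kcal/mol for a gap; for eight of ten gaps the move is 0.6 kcal/mol or less; counted over the 44 pairs whose gap is called at B3LYP-D3(BJ)/def2-SVP: the same order at ωB97M-V/def2-TZVP in 40, the other order in none, too close to call in 4; this pair is among those counted.

Should a further pair of this class come up, take the gap at B3LYP-D3(BJ)/def2-SVP as the estimate of the gap at ωB97M-V/def2-TZVP, usually to within 0.6 kcal/mol; against a gap's 0.3 kcal/mol, a barrier's own median move is 3.9 kcal/mol: twice as much or more; none of these numbers says how accurate either level is.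

This pair's gap moves by 0.6 kcal/mol, within the 0.6 kcal/mol that eight of ten keep; the vinyl member has the lower barrier at B3LYP-D3(BJ)/def2-SVP; at ωB97M-V/def2-TZVP the two are too close to call.

How often such an estimate holds was counted on some computed cases of the class; for further cases it may hold less often.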